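`CCOC(=O)C[N+:8]([B-:2](F)(F)[CH2:6][CH:1]=[CH2:5])=[CH2:9]>>CCOC(=O)C[N:8]([B:2](F)F)[CH2:9][CH2:5][CH:1]=[CH2:6]`

`Fc1cccc(C[N+:8]([B-:2](F)(F)[CH2:6][CH:1]=[CH2:5])=[CH2:9])c1>>Fc1cccc(C[N:8]([B:2](F)F)[CH2:9][CH2:5][CH:1]=[CH2:6])c1`

Taken from left to right as drawn, each of the two reactions is a transfer of the allyl group from boron to the imine carbon within the adduct of an allylborane with an imine, over a ring of six, giving an aminoborane.

One group separates the two structures: the ethoxycarbonyl member carries an ethoxycarbonyl group where the 3-fluorophenyl member carries a 3-fluorophenyl ring. On the left-hand side of each reaction stands a single molecule, the adduct. Its nitrogen N8 has a positive formal charge, a double bond to the methylene end C9 and a bond to boron B2. B2 has a negative formal charge and bears two fluorines and the allyl group, which is attached through C6, with C1 between C6 and the alkene end C5. On the right-hand side stands a single molecule again, the aminoborane, with no formal charges and with boron bearing three atoms: two fluorines and N8. The changes are the same in both members. C5-C9 is a new bond, and C6-B2 is lost. C5-C1 drops to a single bond, N8-C9 drops to a single bond, and C1-C6 rises to a double bond. The allyl carbons now form a chain on C9, which makes a four-carbon chain ending in the alkene C1-C6 on nitrogen. The changed group stands on a methylene carbon bonded to N8, on both sides of each reaction. That methylene lies between the group and N8, so the group sits further off from the atoms whose bonds change.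

Two reaction energies within 1.0 kcal/mol of each other are too close to call; otherwise the more negative one is named as the lower; either member's reaction energy is a difference between the reactant and the product, each at its lowest located minimum: right-hand side less left-hand side; only the medium changes; the reaction energies stay electronic and at B3LYP-D3(BJ)/def2-SVP; in the solvent model no structure is relaxed again: reactants and products stand as optimised in the gas phase.

The ethoxycarbonyl member has a reaction energy of -26.0 kcal/mol in the gas phase, the 3-fluorophenyl member one of -24.6 kcal/mol; the ethoxycarbonyl member's reaction energy is the lower of the two, by 1.4 kcal/mol.

For the reaction energy in a conductor-like polarizable continuum model of toluene the calculation returns -23.2 kcal/mol for the ethoxycarbonyl member and -21.8 kcal/mol for the 3-fluorophenyl member: the ethoxycarbonyl member is lower in reaction energy by 1.4 kcal/mol.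

On paper, the 3-fluorophenyl member's reaction forwards and the ethoxycarbonyl member's backwards add up to an exchange, whose energy is the 3-fluorophenyl member's reaction energy less the ethoxycarbonyl member's.

The step from the gas phase to the conductor-like model of toluene changes the reaction energy of the ethoxycarbonyl member by +2.8 kcal/mol and that of the 3-fluorophenyl member by +2.8 kcal/mol: the difference stays at +1.4 kcal/mol, the same to the tenth.

Within the class (182 counted pairs from 134 reactions), the median sizes are 3.0 kcal/mol for the shift of a reaction energy and 0.3 kcal/mol for the change of a difference; in eight pairs out of ten the change stays at 0.6 kcal/mol or less; a lower member can be named in the gas phase in 102 pairs: in the conductor-like model of toluene the same member is lower in 95, the other in none, and the call is too close in 7; the pairs counted for the class include this pair.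

In the case of one more pair from this class, the difference in the gas phase serves as the estimate in the conductor-like model of toluene, to within 0.6 kcal/mol eight times out of ten; in 95 of the 102 ranked pairs the lower member stays the same; a difference changes by 0.3 kcal/mol in the median, a reaction energy on its own shifts by 3.0 kcal/mol: at least twice as much; whether the continuum model is right in itself, these counts do not say.

The rule holds exactly here: the difference is the same to the tenth at both settings; the ethoxycarbonyl member stays the lower member, in the gas phase and in the conductor-like model of toluene.

How often such an estimate holds was counted on some computed cases of the class; for further cases it may hold less often.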